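`C[N:1]=[C:9]=[N:6]c1ncco1.C[C:4](=[O:10])[OH:5]`

Question: what does changing the group on N6 from isopropyl to oxazol-2-yl do to this step, its barrier and its transition state?

Two bonds form and one breaks in `C[N:1]=[C:9]=[N:6]c1ncco1.C[C:4](=[O:10])[OH:5]>>C/[N:1]=[C:9](/[NH:6]c1ncco1)[O:10][C:4](C)=[O:5]`: N6-H5 and C9-O10 form, and O5-H5 breaks. In the same step C4-O5 rises to a double bond, while O10-C4 and N6-C9 each drop to a single bond. The isopropyl member has `CN=[C:9]=[N:6]C(C)C` in place of `C[N:1]=[C:9]=[N:6]c1ncco1`, and the partner `CC(=O)O` stays as it is. The varied group sits directly on N6, an atom that gains a bond. C9, the neighbour of N6, gains a bond as well.

Three questions are open. How high is the barrier in each member? How far has each bond come at each transition state? Where does the charge sit on the reacting atoms?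

For the energies, unless something else is named, barriers are counted from the separated molecules and given in electronic energy, in the gas phase, at ωB97M-V/def2-TZVP//B3LYP-D3(BJ)/def2-SVP. Going from the isopropyl member to the oxazol-2-yl member raises the barrier in electronic energy above the separated molecules at ωB97M-V/def2-TZVP//B3LYP-D3(BJ)/def2-SVP in the gas phase by 3.4 kcal/mol, from 6.8 kcal/mol to 10.2 kcal/mol.

For the two transition states, by bond order is meant the Wiberg bond order in the IAO basis, by charge the IAO charge, at B3LYP-D3(BJ)/def2-SVP. The group stands on N6. The bond to ask about now is N6-H5. The share of its change in bond order that N6-H5 has made at the transition state of the oxazol-2-yl member, 47%, is smaller than that at the transition state of the isopropyl member, 62%. H5 comes from O5, and for the bond it leaves, the share of its change in bond order that O5-H5 has made at the transition state of the isopropyl member, 63%, is larger than that at the transition state of the oxazol-2-yl member, 46%. Then comes the other new bond, at the carbon next to N6: the share of its change in bond order that C9-O10 has made at the transition state of the isopropyl member, 25%, is smaller than that at the transition state of the oxazol-2-yl member, 40%.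

How evenly do the bonds change inside each transition state? At the transition state of the oxazol-2-yl member, N6-H5 and O5-H5 are about equally far along. In the other member, at the transition state of the isopropyl member, O5-H5 and N6-H5 are about equally far along, and at the transition state of the isopropyl member, C9-O10 is less advanced than N6-H5. As for the place on the path, the transition state is central in both members.

Now the charges, beginning at the atom that bears the group: the charge on N6 at the transition state of the isopropyl member, -0.32 e, is more positive than that at the transition state of the oxazol-2-yl member, -0.35 e. At its neighbour, the charge on C9 at the transition state of the isopropyl member, 0.40 e, and that at the transition state of the oxazol-2-yl member, 0.41 e, are about the same. For the moving hydrogen, the charge on H5 at the transition state of the oxazol-2-yl member, 0.32 e, is more positive than that at the transition state of the isopropyl member, 0.29 e. On the oxygen that H5 leaves, the charge on O5 at the transition state of the isopropyl member, -0.52 e, is more negative than that at the transition state of the oxazol-2-yl member, -0.45 e.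

The step ends at `C/N=C(/Nc1ncco1)OC(C)=O` and `C/N=C(/NC(C)C)OC(C)=O`, and the reaction energy in electronic energy between the separate, relaxed molecules of the two sides at ωB97M-V/def2-TZVP//B3LYP-D3(BJ)/def2-SVP in the gas phase for the oxazol-2-yl member, -13.7 kcal/mol, is higher than that for the isopropyl member, -17.9 kcal/mol. For the same pair, the barrier in electronic energy above the separated molecules at B3LYP-D3(BJ)/def2-SVP in the gas phase for the oxazol-2-yl member, 4.4 kcal/mol, is higher than that for the isopropyl member, 0.4 kcal/mol.

One atom remains, the oxygen that attaches to C9: the charge on O10 at the transition state of the isopropyl member, -0.53 e, is more negative than that at the transition state of the oxazol-2-yl member, -0.45 e. Does the charge on O10 go along with the barrier here?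

In this pair the lower barrier in electronic energy above the separated molecules at ωB97M-V/def2-TZVP//B3LYP-D3(BJ)/def2-SVP in the gas phase goes with the more negative charge on O10 at the transition state.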